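`CCC[S:9][O:5][CH2:1][C:8]#[C:4]CC`

On the left of the arrow a propyl group sits on S9 and an ethyl group sits on C4, with O5, C1 and C8 in the chain between them: `CCC[S:9][O:5][CH2:1][C:8]#[C:4]CC>>CCC[S@@:9]([C:4](CC)=[C:8]=[CH2:1])=[O:5]`. As drawn, from left to right, this step is a [2,3]-sigmatropic rearrangement of a propargylic sulfenate to an allenyl sulfoxide.

The reactant, `CC[C:4]#[C:8][CH2:1][O:5][S:9]CCC`, is an open chain, with no ring as drawn. Its sulfur, S9, has two single bonds: one to the propyl group and one to O5. O5 has a second single bond, to C1, a methylene carbon with two hydrogens. C1 is joined to C8, and C8 is triply bonded to C4. C4 carries the ethyl group, and neither alkyne carbon bears a hydrogen. S9 and C4 have no bond between them in the reactant: they stand at the two ends of the five-atom stretch S9, O5, C1, C8, C4. Reactant and product have the same atoms, and no other molecule is drawn on either side.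

Five bonds change in this step. C4-S9 forms, a new bond joining the sulfur to the carbon with the ethyl group. C1-O5 breaks, parting the oxygen from the methylene carbon. C8-C1 rises to a double bond, O5-S9 rises to a double bond, and C4-C8 drops from a triple to a double bond. At the saddle point the reacting atoms form a ring of five atoms: S9, O5, C1, C8 and C4.

In the product, `[CH2:1]=[C:8]=[C:4](CC)[S@@:9](=[O:5])CCC`, C4, C8 and C1 make up an allene with a methylene end, and C4 bears the ethyl group and the sulfur. S9 bears the propyl group, the doubly bonded oxygen and C4, and it is drawn with one definite configuration.

On geometries from B3LYP-D3(BJ)/def2-SVP throughout: electronic energies in the gas phase, with barriers from the reactant at its lowest located minimum. -2.5 kcal/mol: by so much this step's barrier moves from M06-2X/def2-TZVP, 26.5 kcal/mol, to ωB97M-V/def2-TZVP, 24.0 kcal/mol. Of its class 65 steps are computed alike: for them that move has a median of -1.8 kcal/mol, and eight of ten lie between -2.5 kcal/mol and -1.5 kcal/mol: this step lies at the lower edge of that span. A next step of this class computed alike: its barrier at M06-2X/def2-TZVP plus the class's median, give or take 0.7 kcal/mol, is what to expect at ωB97M-V/def2-TZVP: it held in eight of ten or more of these steps. For this step too the sum came within the allowance: 24.7 kcal/mol, 0.7 kcal/mol from its barrier at ωB97M-V/def2-TZVP; taken as it is, the barrier at M06-2X/def2-TZVP misses that at ωB97M-V/def2-TZVP by 2.5 kcal/mol; this step is itself among the 65 steps counted.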